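Structures first: `c1ccc([C:6]2=[CH:5][CH:2]=[CH:1]C2)cc1.FC(F)[CH:3]=[O:4]>>FC(F)[C@H:3]1[C@@H:1]2C[C@@:6](c3ccccc3)([CH:5]=[CH:2]2)[O:4]1`. At first sight the forecaster thought the carbonyl group of the aldehyde would bridge the two ends of the diene. As drawn, from left to right, this step is a hetero-Diels-Alder reaction of a diene with a heterodienophile. Partner A is `[CH:2]1=[CH:1]C[C:6](c2ccccc2)=[CH:5]1`, which bears C1, C2, C5 and C6, and partner B is `[O:4]=[CH:3]C(F)F`, which bears C3 and O4.

I read the drawing and commit to what changes. Two bonds form: C1-C3 and C6-O4. C3-O4 drops to a single bond. C1-C2 and C5-C6 drop to single bonds. C2-C5 rises to a double bond.

Now I follow the forecast, one step at a time. The forecaster reasoned that the difluoromethyl group would pull electron density out of the carbonyl group and make C3 a good electrophile. The forecaster assumed that C1, with no substituent, would be an open terminus. The forecaster concluded that C1-C3 should form well ahead of C6-O4. The forecaster thought that the phenyl group on C6 would stabilise positive character there and that this would favour a long C6-O4 contact. The forecaster judged oxygen a poor partner at this stage of the path. The forecaster expected C1-C3 to be a partly formed bond and C6-O4 to be considerably longer.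

Next comes the height of the climb. The forecaster argued that the ring would be a reactive diene with its termini held close. The fluorinated aldehyde should be a reasonable dienophile. The forecaster judged the barrier from the diene reactivity, the fluorine activation and the benzylic stabilisation of the oxygen terminus. The last question is the look of the saddle point. The forecaster pictured a central transition state with the leading bond partly made and the trailing bond still long.

Now the calculation, item by item. I start with the frontier orbitals of the two partners. The gap from the HOMO of partner A to the LUMO of partner B at B3LYP-D3(BJ)/def2-SVP, 3.6 eV, is smaller than the gap from the HOMO of partner B to the LUMO of partner A at B3LYP-D3(BJ)/def2-SVP, 6.5 eV.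

Energies come next, and I fix the convention before I use one. Here the level is ωB97M-V/def2-TZVP//B3LYP-D3(BJ)/def2-SVP in the gas phase, energies are told in electronic energy and a barrier is measured from the separated molecules, save where something else is named. Across the step the calculation has a -18.4 kcal/mol reaction energy between the separate, relaxed molecules of the two sides, in electronic energy at ωB97M-V/def2-TZVP//B3LYP-D3(BJ)/def2-SVP in the gas phase. I turn to the climb itself. The computed path carries a barrier that comes to 10.9 kcal/mol above the separated molecules, in electronic energy at ωB97M-V/def2-TZVP//B3LYP-D3(BJ)/def2-SVP in the gas phase. The blind forecast of 18.0 kcal/mol for the barrier in electronic energy above the separated molecules at ωB97M-V/def2-TZVP//B3LYP-D3(BJ)/def2-SVP in the gas phase turned out 7.1 kcal/mol too high.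

On to the geometry of the saddle point. The optimised structure has C1-C3 at 1.90 Å at the transition state. The forecast of 2.02 Å for C1-C3 turned out 0.12 Å too long, which counts as a hit. The second new bond stands with C6-O4 at 2.22 Å. The forecast of 2.45 Å for C6-O4 turned out 0.23 Å too long. For scale, the finished ring has C1-C3 at 1.56 Å at the product end of the path and C6-O4 at 1.47 Å.

How far have the bonds come? I define my measure first. Bond orders are Wiberg bond orders in the IAO basis and charges are IAO charges, at B3LYP-D3(BJ)/def2-SVP. Partner A has given up 0.33 e of charge at the transition state, and partner B has taken up 0.33 e of charge at the transition state. The saddle point carries a bond order of 0.53 for C1-C3 at the transition state and a bond order of 0.24 for C6-O4. The carbonyl bond stands at a bond order of 1.41 for C3-O4. C1-C3 has covered 56% of the way to its product bond order, and C6-O4 has covered 27% of the way to its product bond order. On average the two forming bonds stand at 41% of their change in bond order. The blind forecast that the transition state would be central holds: this is a central transition state.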